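Look at what sits on the reacting atoms in `Clc1ccc([C:8]#[N+:2][S-:7])cc1.COC[C:1]#[CH:6]>>COC[c:1]1[c:8](-c2ccc(Cl)cc2)[n:2][s:7][cH:6]1`. On the left stands a chain of three atoms, C8, N2 and S7. What is on C8? A benzene ring, with a chlorine opposite the point of attachment. N2 carries no substituent of its own: it lies between C8 and S7, is joined to C8 by a triple bond, and bears the formal positive charge. S7 is the open end of the chain and bears the formal negative charge.

Now the other reactant. It is a terminal alkyne with the triple bond C1-C6. C6 carries a hydrogen and nothing else. C1 carries a methylene group, and that methylene group is joined to a methoxy oxygen, so C1 bears a methoxymethyl group.

What happens to these atoms? Read the right-hand side. C8 is now joined to C1, and S7 is joined to C6. So C8-C1 forms and S7-C6 forms, and these are the two new bonds of the step. N2 makes no new bond and stays between C8 and S7. The product is a five-membered ring of three carbons, one nitrogen and one sulfur, and it carries no formal charges as drawn. Where do the substituents end up? The chlorinated benzene ring stands on C8 and the methoxymethyl group on C1, so the two stand on neighbouring ring carbons. C6 keeps its hydrogen and lies next to S7. The two triple bonds of the reactants, C8-N2 and C1-C6, are ring bonds in the product.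

How high is the saddle point on the way from the two reactants to this ring?

Energies are electronic, at B3LYP-D3(BJ)/def2-SVP; the barrier is counted from the complex of the two partners; each number in a solvent rests on single points at the gas-phase geometries and is set against the gas phase; 0.5 kcal/mol or less counts as about the same.

The calculation finds a barrier of 16.1 kcal/mol in the gas phase.

In the conductor-like model acetonitrile raises the barrier by 0.7 kcal/mol and toluene raises it by 0.4 kcal/mol: the second counts as about the same as in the gas phase.

In SMD acetonitrile raises the barrier by 1.1 kcal/mol and toluene raises it by 0.9 kcal/mol.

Which of the two continuum models is used, the conductor-like one or SMD, moves the barrier by no more than 0.5 kcal/mol for either solvent.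

The charges are IAO charges.

The labelled atoms are, as drawn, C8, N2 and S7 of the three-atom chain and C1 and C6 of the alkyne: C8-C1 forms at C8 and C1, S7-C6 forms at S7 and C6, and the triple bonds C8-N2 and C1-C6 end as ring bonds.

At the transition state the labelled atoms bear about as much charge, signs aside, as at the reactant end of the path.

Of every 100 steps computed alike whose labelled atoms bear about as much charge, signs aside, at the transition state, acetonitrile in the conductor-like model lowers the barrier in 46, leaves it about the same in 36 and raises it in 18: this step is one of the 18 with the higher barrier; in SMD acetonitrile raises this step's barrier.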